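In `C[Se@@:4](=[O:7])[C@:6]1(c2ccccc2)CCC[CH2:1]1`, C6 bears a phenyl group and Se4, and its ring neighbour C1 bears H1 and one further hydrogen. The carbocycle of this reactant is a five-membered ring. Se4 carries a methyl group besides C6 and is drawn with a double bond to O7. On the product side stand two separate molecules, `C[Se:4][OH:7]` and `c1ccc([C:6]2=[CH:1]CCC2)cc1`. As drawn, from left to right, this step is a selenoxide syn elimination. The first product is a small selenium compound in which Se4 bears the methyl group and a single bond to O7, and O7 bears the former H1. The second is a cyclopentene with the phenyl group on C6, and C6 and C1 are the two ends of its double bond; C1 bears one hydrogen. One new bond is drawn, H1-O7, on the oxygen that was doubly bonded to selenium. Two bonds are gone: H1-C1, as H1 passes from C1 to O7, and C6-Se4, which separates the selenium fragment from the ring. C1-C6 rises to a double bond. The selenium-oxygen bond is drawn double in the reactant and single in the product. Both levels are run on one set of geometries, from B3LYP-D3(BJ)/def2-SVP; by reaction energy is meant the difference between the separate, relaxed molecules of the two sides; electronic energies in the gas phase are used throughout. From M06-2X/def2-TZVP to ωB97M-V/def2-TZVP this step's reaction energy goes from -1.7 kcal/mol to -0.3 kcal/mol; that is a shift of +1.4 kcal/mol. For this class (99 counted steps), the shift has a median of +1.0 kcal/mol, eight of ten from +0.6 kcal/mol to +1.4 kcal/mol; among those counted, this step lies at the upper end of that span. On a further step of the class, the estimate of the reaction energy at ωB97M-V/def2-TZVP is the value at M06-2X/def2-TZVP plus 1.0 kcal/mol, usually to within 0.4 kcal/mol (how far the span above reaches from its median); that margin is on the change of level alone. Worked on this step, -1.7 kcal/mol plus 1.0 kcal/mol makes -0.7 kcal/mol; at ωB97M-V/def2-TZVP the calculation gives -0.3 kcal/mol; 0.4 kcal/mol apart, inside the margin.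

How often such an estimate holds was counted on some computed cases of the class; for further cases it may hold less often.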